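`COC(=O)[CH:4]=[N+:8]=[N-:1].CS[CH:7]=[CH2:6]`

What did the forecaster think on seeing these two molecules side by side? The forecaster reasoned, mistakenly, that the ester group on the diazo carbon should make C4 the electrophilic end of its molecule; in a diazo ester that carbon is still the nucleophilic end. It reasoned that the methylthio group should push electron density onto the terminal methylene C6, and that the sulfur lone pair could steady positive charge at C7. From that assumed polarity the forecaster expected C4-C6 to be the further advanced of the two new bonds at the transition state, with N1-C7 expected to be appreciably longer. The forecaster judged that the shorter forming bond would still be stretched against its final length and that both molecules would be only partly pyramidalised. It concluded that the transition state should sit in the central region. For the barrier the forecaster assumed a moderate electronic cost, and it reasoned that an entropic price for bringing two molecules together in the gas phase should come on top.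

Now look at the structures yourself before any number arrives. You need names for the two molecules: partner A is `COC(=O)[CH:4]=[N+:8]=[N-:1]`, which bears N1, C4 and N8, and partner B is `[CH2:6]=[CH:7]SC`, which bears C6 and C7. The whole reaction is `COC(=O)[CH:4]=[N+:8]=[N-:1].CS[CH:7]=[CH2:6]>>COC(=O)[C@H:4]1[N:8]=[N:1][C@H:7](SC)[CH2:6]1`. Two bonds form. C4-C6 forms between the diazo carbon and the methylene end of the alkene, and N1-C7 forms between the terminal nitrogen and the carbon that carries the methylthio group. In the drawing C6-C7 and C4-N8 each drop to a single bond. The product `COC(=O)[C@@H]1C[C@@H](SC)N=N1` is a five-membered ring that holds a nitrogen-nitrogen double bond, with the ester group on one ring carbon and the methylthio group on another.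

How does the path run? In the calculation the path has a single stage, and the reacting atoms form a ring of five atoms at the saddle point, with the ester carbonyl group turned s-trans to the reacting C4-N8 double bond.

Where do the two new contacts stand there? Take the carbon-carbon contact to begin with: the optimised structure has C4-C6 measuring 2.16 Å at the transition state. On this distance, the forecast of 2.22 Å for C4-C6 came out 0.06 Å too long, which counts as a hit. The other contact appears as N1-C7 measuring 2.28 Å. The forecast of 2.60 Å for N1-C7 came out 0.32 Å too long. For scale, you can set beside these the finished ring, which shows C4-C6 measuring 1.54 Å at the product end of the path and N1-C7 measuring 1.49 Å.

Lengths are one way of looking; bond orders are another. A word on definitions: charges are IAO charges and bond orders are Wiberg bond orders in the IAO basis, at B3LYP-D3(BJ)/def2-SVP. Among the forming bonds, the bond order of N1-C7 at the transition state, 0.31, is smaller than that of C4-C6, 0.39. How far is that toward the finished ring? By the same count C4-C6 has covered 40% of the way to its product bond order at the transition state, and N1-C7 has covered 32% of the way to its product bond order. The alkene bond is found as C6-C7 with a bond order of 1.52, and the whole set of changes yields a synchronicity of 0.90 at the transition state. As an overall figure, the two forming bonds have made 36% of their change in bond order on average at the transition state. That brings you to where the saddle point lies along the path: the blind forecast that the transition state would be central does not hold: the saddle point is early.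

How high is the climb? You need a convention before any energy: the level is PBE0-D3(BJ)/def2-TZVP//B3LYP-D3(BJ)/def2-SVP in the gas phase and the energies are given in free energy (low modes after Grimme, 1 M), unless something else is named; a barrier is counted from the separated molecules. The ring closure comes with a reaction energy of -15.3 kcal/mol in free energy (low modes after Grimme, 1 M) between the separate, relaxed molecules of the two sides at PBE0-D3(BJ)/def2-TZVP//B3LYP-D3(BJ)/def2-SVP in the gas phase. Does the choice of functional matter for the height? One other functional yields a barrier in free energy (low modes after Grimme, 1 M) above the separated molecules at M06-2X/def2-TZVP//B3LYP-D3(BJ)/def2-SVP in the gas phase that comes to 33.5 kcal/mol. The climb to be judged is a barrier in free energy (low modes after Grimme, 1 M) above the separated molecules at PBE0-D3(BJ)/def2-TZVP//B3LYP-D3(BJ)/def2-SVP in the gas phase that comes to 29.0 kcal/mol. Concerning this height, the blind forecast of 27.0 kcal/mol for the barrier in free energy (low modes after Grimme, 1 M) above the separated molecules at PBE0-D3(BJ)/def2-TZVP//B3LYP-D3(BJ)/def2-SVP in the gas phase came out 2.0 kcal/mol too low, which counts as a hit.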